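Start with the groups on the reacting atoms, as drawn in `N#C[C:1](=[CH2:9])[CH-:5][N+:7]#[C:2]c1cc(F)cc(F)c1>>N#C[C:1]1=[CH:5][N:7]=[C:2](c2cc(F)cc(F)c2)[CH2:9]1`. The step drawn here, read from left to right, is a 1,5-electrocyclisation of a C-vinyl nitrile ylide.

C2 carries a phenyl ring with fluorine on both meta positions, and its one other partner is N7, joined to it by a triple bond. N7 bears a formal positive charge and has C5 as its second neighbour. C5 is a carbon with one hydrogen and a formal negative charge. Next along the chain stands C1, which holds a cyano group and is double-bonded to C9, a methylene end with two hydrogens. The open chain has five atoms, C2, N7, C5, C1 and C9, and its two ends are C2 and C9.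

The product has a five-membered ring made of four carbons and one nitrogen. The one new bond is C2-C9, a single bond that closes this ring and joins the carbon bearing the aryl group to the methylene carbon. C2 now has three neighbours: its aryl carbon, N7 and C9. The drawing shows no bond broken outright. C1-C9 drops to a single bond, and C1-C5 rises to a double bond. C2-N7, a triple bond on the reactant side, is a double bond on the product side. The formal charges on C5 and N7 are gone, and the product as drawn carries none.

By reaction energy is meant the difference between the reactant and the product, each at its lowest located minimum; the energies are electronic, in the gas phase; both levels are run on one set of geometries, from B3LYP-D3(BJ)/def2-SVP. This step's reaction energy is -45.9 kcal/mol at B3LYP-D3(BJ)/def2-SVP and -54.4 kcal/mol at ωB97M-V/def2-TZVP; the shift is -8.5 kcal/mol. Over 145 counted steps of this class, the median shift is -8.9 kcal/mol and eight of ten fall between -9.8 kcal/mol and -7.4 kcal/mol; among those counted, this step lies inside that span. Given a further step of the class, the reaction energy at ωB97M-V/def2-TZVP is estimated as the one at B3LYP-D3(BJ)/def2-SVP less 8.9 kcal/mol; 1.5 kcal/mol is the margin, that span's farthest reach from its median; the margin is on the shift between the two levels alone, not on how accurate either level is. For this step the rule yields -45.9 kcal/mol less 8.9 kcal/mol, that is -54.8 kcal/mol; the calculation at ωB97M-V/def2-TZVP has -54.4 kcal/mol; the difference, 0.4 kcal/mol, is inside the margin; the rule aside, 8.5 kcal/mol separates the value at B3LYP-D3(BJ)/def2-SVP from the value at ωB97M-V/def2-TZVP.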